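In `CS[C:2](=[S:4])[O:6][C:5](C)(C)[CH3:1]>>CS[C:2]([SH:4])=[O:6].C[C:5](C)=[CH2:1]`, which bonds have to be made and broken, and between which atoms?

As drawn, from left to right, this step is a Chugaev elimination.

One bond forms: H1-S4, between a hydrogen of the starting molecule and its doubly bonded sulfur. Two bonds break: H1-C1, on a methyl carbon, and C5-O6, between the carbon of the tert-butyl group and the oxygen.

What is the starting molecule? In `CS[C:2](=[S:4])[O:6][C:5](C)(C)[CH3:1]` the carbon C2 carries three heteroatoms: the doubly bonded sulfur S4, the singly bonded oxygen O6, and a second sulfur that carries a methyl group. O6 links C2 to C5, the quaternary carbon of a tert-butyl group. C1 is one of the three methyl carbons on C5, and H1 is one of the three hydrogens on C1.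

What sits at the reacting atoms beyond the bonds that change? C5 bears two further methyl groups. C1 bears two further hydrogens. C2 bears the methylthio group, whose sulfur and methyl carbon carry no label. S4 is bonded to C2 alone, and O6 to C2 and C5.

How do the reacting atoms stand to each other at the saddle point? There the reacting atoms form a ring of six atoms: S4, H1, C1, C5, O6 and C2, in that sequence.

What comes out? Two molecules. In `[CH2:1]=[C:5](C)C`, C1-C5 rises to a double bond, and C5 now bears C1 and two methyl groups. In `CS[C:2](=[O:6])[SH:4]`, O6-C2 rises to a double bond, C2-S4 drops to a single bond, and S4 now bears the former H1.

In this class one molecule passes through the saddle point; level, geometries and harmonic frequencies: B3LYP-D3(BJ)/def2-SVP, gas phase; both barriers count from the reactant at its lowest located minimum.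

The energy that vibrations keep at absolute zero, the zero-point energy, differs between starting point and saddle point: that difference is added.

In electronic energy 29.7 kcal/mol, with zero-point energy 25.6 kcal/mol: this reaction's correction comes to -4.1 kcal/mol.

In the 109 reactions counted for this class the median correction is -4.5 kcal/mol, four in five from -5.2 kcal/mol to -3.6 kcal/mol.

Among these reactions a correction of -4.5 kcal/mol brought the electronic barrier to the one with zero-point energy, within a margin of 0.9 kcal/mol, in at least four cases in five.

What the median correction gives here, 25.2 kcal/mol, misses the computed 25.6 kcal/mol by 0.4 kcal/mol: inside the margin.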